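`Fc1cccc([CH2:9][OH:1])c1.C[CH:5]=[O:4]`

I start with what sits on the reacting atoms. C9 carries O1, H9 and a benzene ring, and that ring has a fluorine meta to C9. O1 carries H1. On the other partner, C5 carries a methyl group and is double-bonded to O4. The reaction as drawn is `Fc1cccc([CH2:9][OH:1])c1.C[CH:5]=[O:4]>>Fc1cccc([CH:9]=[O:1])c1.C[CH2:5][OH:4]`. As drawn, from left to right, this step is an uncatalysed transfer of two hydrogens from an alcohol to a carbonyl group.

I commit to the bookkeeping now. H9 moves from carbon to carbon. H1 moves from oxygen to oxygen. So H9-C9 breaks and O1-H1 breaks. H9-C5 forms and H1-O4 forms. That makes two bonds formed and two broken. C9-O1 rises to a double bond. C5-O4 drops to a single bond. The fluorine and the methyl group keep their places.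

What would one guess from the structures alone? The forecaster reasoned that both hydrogens would travel in one cyclic arrangement of O1, C9, H9, C5, O4 and H1. It expected a single stage with one transition state. The forecaster thought that the heavy motion of H9 should keep that transition state near the middle. The forecaster reasoned that the barrier would be the price of H9 bridging two carbons at once. It reasoned that H1 would already lie between the two oxygens in the complex. It expected H1 to have moved furthest at the transition state, so that H1-O4 would change before H9-C9.

Now I walk the path. Barriers are counted from the complex of the two partners; unless something else is named they are given in electronic energy, in the gas phase, at B3LYP-D3(BJ)/def2-SVP. The bond orders are of Wiberg's kind, in the IAO basis and the charges are IAO charges.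

I look at H9-C5 and H1-O4 at a point near the start of the stretch. 4% into the stretch of the path in which the bonds change, the electronic energy at B3LYP-D3(BJ)/def2-SVP in the gas phase stands at 12.4 kcal/mol above the complex of the two partners; H9-C5 is 1.91 Å long (bond order 0.05), H1-O4 is 1.60 Å long (0.12), H9-C9 is 1.11 Å long (0.88), O1-H1 is 0.98 Å long (0.75).

Where does the transition state lie? The transition state comes at 50% of the stretch of the path in which the bonds change. I read all four labelled bonds there. 50% into the stretch of the path in which the bonds change, the electronic energy at B3LYP-D3(BJ)/def2-SVP in the gas phase stands at 30.0 kcal/mol above the complex of the two partners; H9-C5 is 1.35 Å long (bond order 0.45), H1-O4 is 1.20 Å long (0.43), H9-C9 is 1.35 Å long (0.47), O1-H1 is 1.18 Å long (0.45).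

At 50% of that stretch the path is not yet at its end: the energy there lies 31.9 kcal/mol above the minimum at the product end of the path. The calculation gives a reaction energy of -1.9 kcal/mol in electronic energy between the minima at the two ends of the path at B3LYP-D3(BJ)/def2-SVP in the gas phase.

How high is the climb? The calculation reports a barrier of 36.0 kcal/mol in electronic energy above the complex of the two partners at ωB97M-V/def2-TZVP//B3LYP-D3(BJ)/def2-SVP in the gas phase. Beside it stands a barrier of 30.0 kcal/mol in electronic energy above the complex of the two partners at B3LYP-D3(BJ)/def2-SVP in the gas phase. The blind forecast of 35.0 kcal/mol for the barrier in electronic energy above the complex of the two partners at B3LYP-D3(BJ)/def2-SVP in the gas phase lies 5.0 kcal/mol over the calculated value.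

Do the four bonds change together or one after the other? At the transition state, H9-C5, H1-O4, H9-C9 and O1-H1 are about equally far along. I check H1-O4 and H9-C9 by their midpoints. H1-O4 reaches half of its change at 50% of the stretch of the path in which the bonds change, and H9-C9 reaches half of its change at 50% of that stretch. Concerning the sequence, the blind forecast that H1-O4 would change before H9-C9 along the path stays open: the calculation does not settle it. As for the place of the saddle point, the blind forecast that the transition state would be central holds: the four forming and breaking bonds have made 49% of their change in bond order at the transition state, on average: by that measure (under 40% early, over 60% late) it is central; where it lies on the way, in per cent of the stretch, is another measure. The blind forecast that the path would run in one stage holds: along the path the bonds change in one stage.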